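Notes to self on what the barrier means for `[CH2:7]=[C:4]=O` plus `[CH2:1]=[CH:8]OCC`. Read the drawings to begin with. In the ketene, C4 carries the carbonyl oxygen and is doubly bonded to the methylene C7. In the vinyl ether, C8 carries the ethoxy group and C1 is a plain methylene end. The product `CCO[CH:8]1[CH2:7][C:4](=O)[CH2:1]1` is a four-membered ring. C7-C8 forms and C4-C1 forms, while C7-C4 drops to a single bond and C1-C8 drops to a single bond.

The forecaster reasoned that the ethoxy oxygen pushes electron density onto C1, and it reasoned that the ketene's central carbon would take it up. The cost was expected to come from bending the ketene, turning the partners into a crossed approach and localising charge ahead of ring closure. The forecaster thought the ethoxy group should make the climb easier than for a plain alkene. For the reaction energy, the forecaster argued that two pi bonds are traded for two sigma bonds, and it thought the ring penalty would take away only a small part.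

Convention for everything below: the level is ωB97M-V/def2-TZVP//B3LYP-D3(BJ)/def2-SVP in the gas phase and the energies are given in electronic energy, unless something else is named; a barrier is counted from the separated molecules. For the saddle point the calculation finds a 22.4 kcal/mol barrier in electronic energy above the separated molecules at ωB97M-V/def2-TZVP//B3LYP-D3(BJ)/def2-SVP in the gas phase. On the height of the climb: the blind forecast of 18.0 kcal/mol for the barrier in electronic energy above the separated molecules at ωB97M-V/def2-TZVP//B3LYP-D3(BJ)/def2-SVP in the gas phase came out 4.4 kcal/mol too low. Product against reactants comes out as a reaction energy in electronic energy between the separate, relaxed molecules of the two sides at ωB97M-V/def2-TZVP//B3LYP-D3(BJ)/def2-SVP in the gas phase that comes to -23.2 kcal/mol. The blind forecast of -40.0 kcal/mol for the reaction energy in electronic energy between the separate, relaxed molecules of the two sides at ωB97M-V/def2-TZVP//B3LYP-D3(BJ)/def2-SVP in the gas phase came out 16.8 kcal/mol too low.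

Now the kinds of energy, one at a time. With zero-point energy, going from electronic energy to electronic energy with zero-point energy at B3LYP-D3(BJ)/def2-SVP in the gas phase raises the barrier, counted from the separated molecules, by 2.5 kcal/mol. For enthalpy I note a 23.9 kcal/mol barrier in enthalpy above the separated molecules at ωB97M-V/def2-TZVP//B3LYP-D3(BJ)/def2-SVP in the gas phase. The harmonic free energy yields a 36.0 kcal/mol barrier in free energy (harmonic, 1 atm) above the separated molecules at ωB97M-V/def2-TZVP//B3LYP-D3(BJ)/def2-SVP in the gas phase. In the treatment after Grimme each vibration's entropy lies between that of a harmonic oscillator and that of a free rotor, nearer the rotor the softer the vibration, while zero-point energy and enthalpy stay harmonic. Treated that way, the same saddle point has a 36.6 kcal/mol barrier in free energy (low modes after Grimme, 1 atm) above the separated molecules at ωB97M-V/def2-TZVP//B3LYP-D3(BJ)/def2-SVP in the gas phase. Changing the standard state of the harmonic value leads to a 34.1 kcal/mol barrier in free energy (harmonic, 1 M) above the separated molecules at ωB97M-V/def2-TZVP//B3LYP-D3(BJ)/def2-SVP in the gas phase.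

Last, the starting point of the count. Taking the other zero, the calculation has a 23.5 kcal/mol barrier in electronic energy above the complex of the two partners at ωB97M-V/def2-TZVP//B3LYP-D3(BJ)/def2-SVP in the gas phase. At the level of the geometry, counted from the complex of the two partners the barrier in electronic energy at B3LYP-D3(BJ)/def2-SVP in the gas phase is 2.7 kcal/mol higher than counted from the separated molecules. One caution: in a basis of this size each partner borrows the other's basis functions once the two are close, which lowers the complex and the transition state by a few kcal/mol against the separated molecules (basis-set superposition).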